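A: On the left of `C[B:5](C)[CH2:9]/[CH:4]=[CH:6]\Cc1ccccc1>>C[B:5](C)[C@H:6](Cc1ccccc1)[CH:4]=[CH2:9]`, B5 carries two methyl groups and sits on the methylene end C9. C9 is joined to C4, C4 is double-bonded to C6, and C6 carries a benzyl group.

B: And on the right?

A: B5 keeps its two methyl groups but sits on C6, C6 keeps the benzyl group, and C4 is double-bonded to C9. C9 has two hydrogens on both sides, while C4 and C6 have one each.

B: What name does the step carry?

A: As drawn, from left to right, this step is a 1,3-borotropic shift of an allylboron compound.

B: Which bonds must change as drawn?

A: B5-C6 forms and B5-C9 breaks. C9-C4 rises to a double bond, and C4-C6 drops to a single bond. Boron leaves one end of the chain of C9, C4 and C6 and arrives at the other end.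

B: Where does the saddle point come from?

A: The saddle point and the minima on both sides were optimised at B3LYP-D3(BJ)/def2-SVP. Every other level here is a single point on those geometries.

B: Then three things are open. How high is the barrier at the geometry's own level, what is the reaction energy there, and how far do these numbers differ from level to level?

A: Take the geometry's own level to begin with. Unless something else is named, an energy here is an electronic energy at B3LYP-D3(BJ)/def2-SVP in the gas phase, and a barrier is counted from the reactant at its lowest located minimum. The calculation gives a barrier in electronic energy above the reactant at its lowest located minimum at B3LYP-D3(BJ)/def2-SVP in the gas phase that comes to 19.1 kcal/mol. For the step as drawn it finds a reaction energy of 3.7 kcal/mol in electronic energy between the separate, relaxed molecules of the two sides at B3LYP-D3(BJ)/def2-SVP in the gas phase.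

B: What about the same functional with another basis set?

A: That single point yields a barrier in electronic energy above the reactant at its lowest located minimum at B3LYP-D3(BJ)/6-31G(d)//B3LYP-D3(BJ)/def2-SVP in the gas phase that comes to 18.9 kcal/mol. The step as drawn then has a reaction energy of 3.1 kcal/mol in electronic energy between the separate, relaxed molecules of the two sides at B3LYP-D3(BJ)/6-31G(d)//B3LYP-D3(BJ)/def2-SVP in the gas phase. Going from B3LYP-D3(BJ)/def2-SVP to B3LYP-D3(BJ)/6-31G(d)//B3LYP-D3(BJ)/def2-SVP, in electronic energy in the gas phase, moves the barrier, counted from the reactant at its lowest located minimum, by 0.2 kcal/mol, which counts as about the same.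

B: And a different functional with a different basis set?

A: The third level returns a barrier in electronic energy above the reactant at its lowest located minimum at ωB97X-D/6-311+G(d,p)//B3LYP-D3(BJ)/def2-SVP in the gas phase that comes to 18.5 kcal/mol. On the same structures, the step comes out with a reaction energy of 3.4 kcal/mol in electronic energy between the separate, relaxed molecules of the two sides at ωB97X-D/6-311+G(d,p)//B3LYP-D3(BJ)/def2-SVP in the gas phase. Going from B3LYP-D3(BJ)/def2-SVP to ωB97X-D/6-311+G(d,p)//B3LYP-D3(BJ)/def2-SVP, in electronic energy in the gas phase, moves the barrier, counted from the reactant at its lowest located minimum, by 0.7 kcal/mol, which counts as about the same.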